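`CO[C:1]1=[CH:2][CH:5]=[CH:4][S:8][C:9]1(C)C`

Two methyl groups sit on C9 and a methoxy group sits on C1, the ring neighbour of C9, in the reaction as drawn: `CO[C:1]1=[CH:2][CH:5]=[CH:4][S:8][C:9]1(C)C>>CO[C:1](/[CH:2]=[CH:5]\[CH:4]=[S:8])=[C:9](C)C`. The step drawn here, read from left to right, is a six-electron ring opening of a 2H-thiopyran, in which the bond from sulfur to the saturated ring carbon breaks, to an open-chain thiocarbonyl compound with a cis middle double bond. The reactant `CO[C:1]1=[CH:2][CH:5]=[CH:4][S:8][C:9]1(C)C` has a six-membered ring of five carbons and one sulfur. S8 is bonded to C4 and C9 and carries no further group. C2, C5 and C4 each bear one hydrogen. C1-C2 and C5-C4 are drawn as double bonds, joined through the single bond C2-C5. In the step, S8-C9 breaks and the ring opens. The product is `CO[C:1](/[CH:2]=[CH:5]\[CH:4]=[S:8])=[C:9](C)C`, an open chain. S8-C4 rises to a double bond, and S8 ends the chain, bonded to C4 alone. C9-C1 rises to a double bond, with the two methyl groups on C9 and the methoxy group on C1. C2-C5 rises to a double bond, drawn cis. C1-C2 and C5-C4 each drop to a single bond. In this class one molecule passes through the saddle point; level, geometries and harmonic frequencies: B3LYP-D3(BJ)/def2-SVP, gas phase; both barriers count from the reactant at its lowest located minimum. Vibrations keep half a quantum each even at absolute zero: the zero-point energy; its change on the way to the saddle point goes into the barrier. This step's barrier goes from 28.2 kcal/mol in electronic energy to 26.4 kcal/mol with zero-point energy: by -1.8 kcal/mol. 53 steps counted for the class: a median correction of -1.4 kcal/mol, four in five between -1.5 kcal/mol and -1.2 kcal/mol; this step's correction lies under that range. The rule to carry over: electronic barrier less 1.4 kcal/mol gives the barrier with zero-point energy, within 0.2 kcal/mol for at least four in five counted steps. On this step the rule predicts 26.8 kcal/mol, the calculation finds 26.4 kcal/mol, 0.4 kcal/mol away, outside the margin. With the geometries unchanged, a better level, ωB97M-V/def2-TZVP, gives this step an electronic barrier of 37.4 kcal/mol.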